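`[CH:2]#[N+:3][NH-:6].C[Si](C)(C)O[CH:1]=[CH2:4]`

The ring of five reacting atoms at the saddle point, C2, N3, N6, C1 and C4, draws on two molecules: `[CH:2]#[N+:3][NH-:6].C[Si](C)(C)O[CH:1]=[CH2:4]>>C[Si](C)(C)O[C@@H:1]1[NH:6][N:3]=[CH:2][CH2:4]1`.

As drawn, from left to right, this step is a 1,3-dipolar cycloaddition of a nitrile imine to an alkene.

What supplies C2, N3 and N6? One molecule, `[CH:2]#[N+:3][NH-:6]`, is a chain of three heavy atoms. C2 carries one hydrogen and is drawn with a triple bond to N3. N3 bears the formal positive charge, has no hydrogen, and is joined to N6 by a single bond. N6 bears the formal negative charge and one hydrogen.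

What supplies C1 and C4? The other molecule, `[CH2:4]=[CH:1]O[Si](C)(C)C`, holds them in a double bond. C4 is the methylene end, with two hydrogens. C1 carries one hydrogen and an oxygen, and that oxygen is bonded to a silicon atom with three methyl groups. The carbon-oxygen bond at C1 and the oxygen-silicon bond stand as drawn on both sides of the arrow.

Which ends meet? C2 pairs with C4, and the new bond C2-C4 forms. N6 pairs with C1, and the new bond N6-C1 forms.

What becomes of the bonds already there? C2-N3 drops to a double bond. C4-C1 drops to a single bond. N3-N6 is drawn as a single bond in the reactant and in the product.

What is new in the product, `C[Si](C)(C)O[C@H:1]1[CH2:4][CH:2]=[N:3][NH:6]1`? The two new bonds close a ring through C1, N6, N3, C2 and C4, and the formal charges are gone. C1 is now a stereocentre, drawn in one configuration, and bears hydrogen, the oxygen, N6 and C4.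

Counted from the separated molecules; in this class two molecules meet at the saddle point; all at B3LYP-D3(BJ)/def2-SVP, geometries and harmonic frequencies too, as ideal gases at 298.15 K and 1 atm each.

From electronic to Gibbs free energy a barrier adds three changes: zero-point energy, thermal enthalpy, and entropy times minus the temperature.

A correction of +12.8 kcal/mol leads from 3.7 kcal/mol in electronic energy to 16.5 kcal/mol in free energy.

The entropy term alone comes to +12.1 kcal/mol: at the saddle point two molecules move as one unit, and free motion has turned into vibration.

176 reactions counted for the class: a median correction of +13.2 kcal/mol, four in five between +12.5 kcal/mol and +14.3 kcal/mol; here it lies inside that range.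

Adding 13.2 kcal/mol to the electronic barrier of each of these reactions gave the one in free energy to within 1.1 kcal/mol in at least four cases in five: the margin to keep.

This reaction's own sum, 16.9 kcal/mol, misses the computed 16.5 kcal/mol by 0.4 kcal/mol: inside the margin.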